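`O=[CH:4][CH2:5][C@H:9]1CN1`

Which of the bonds C4-H9, C9-H9, C4-C5 and C5-C9 have to be made or broken, and which changes its order, in `O=[CH:4][CH2:5][C@H:9]1CN1>>C1N[C:9]1=[CH2:5].O=[CH2:4]`? This step is classed by the bonds that change in it: a carbon-hydrogen bond forms, a carbon-carbon bond breaks, a carbon-hydrogen bond breaks and a carbon-carbon single bond becomes a double bond; the other members are steps that start from one molecule, taken from two public data sets and computed anew, that share this pattern. The sorting looks at the changing bonds and at which of them share an atom, at nothing beyond in the molecule; the members hold up to 10 non-hydrogen atoms.

The starting molecule `O=[CH:4][CH2:5][C@H:9]1CN1` is an aldehyde with a three-membered ring at the end of its chain. C4 is the aldehyde carbon: it bears a double-bonded oxygen and one hydrogen of its own, and it is bonded to the methylene carbon C5. C5 links C4 to C9. C9 is a ring carbon and a stereocentre; it bears H9 and is bonded to C5, to the ring's methylene carbon and to the ring nitrogen, which carries a hydrogen. C9-H9 breaks and C4-H9 forms, which passes H9 from C9 to C4. C4-C5 breaks, which parts the molecule into two. At the saddle point the reacting atoms C4, C5, C9 and H9 form a ring of four atoms. In the product `[CH2:5]=[C:9]1CN1`, C5-C9 is a new double bond out of the ring: C9 bears no hydrogen, and C5 is a methylene end. The other product, `[CH2:4]=O`, is formaldehyde, with the former H9 on C4 beside that carbon's own hydrogen and the oxygen.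

B3LYP-D3(BJ)/def2-SVP, gas phase, for energies, geometries and harmonic frequencies alike; in this class one molecule passes through the saddle point, and both barriers count from the minimum at the reactant end of the path. The zero-point energy is the vibrational energy left at absolute zero; the saddle point's share less the starting point's is added to the electronic barrier. A correction of -4.1 kcal/mol leads from this step's barrier of 80.9 kcal/mol in electronic energy to 76.8 kcal/mol with zero-point energy. 270 steps counted for the class: a median correction of -3.7 kcal/mol, four in five between -5.7 kcal/mol and -2.9 kcal/mol; this step's correction lies inside that range. With 3.7 kcal/mol taken off, the electronic barrier met the barrier with zero-point energy within 2.0 kcal/mol in at least four of five counted steps; the same serves for a further step of the class. Checked on this step itself: 77.2 kcal/mol from the rule, 76.8 kcal/mol from the calculation, a distance of 0.4 kcal/mol, inside the margin.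

How often such an estimate holds was counted on some computed cases of the class; for further cases it may hold less often.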